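The bonds to be made and broken are named by the atom labels of the reaction as drawn: `C/[N+:7]([O-:8])=[CH:1]/c1ccc(Cl)cc1.FC(F)(F)[C:5]#[CH:2]>>C[N:7]1[O:8][CH:2]=[C:5](C(F)(F)F)[C@H:1]1c1ccc(Cl)cc1`. The step drawn here, read from left to right, is a 1,3-dipolar cycloaddition of a nitrone to an alkyne. Two bonds form, C1-C5 and O8-C2, and no bond disappears altogether: every pair of atoms joined in the reactants stays joined in the product. C1-N7 drops to a single bond, and C5-C2 drops to a double bond. N7-O8 is drawn as a single bond on both sides of the arrow.

In the nitrone, N7 carries the formal positive charge and is bonded to a methyl group, to O8 and, by a double bond, to C1. O8 carries the formal negative charge and has N7 as its one neighbour. C1 bears one hydrogen and a phenyl ring with a chlorine atom para to C1. The alkyne is terminal: C2 bears one hydrogen, C5 bears a trifluoromethyl group, and a triple bond joins C5 to C2. The labels pair the ends of the two molecules: the nitrone carbon C1 meets C5, the alkyne carbon with the trifluoromethyl group, and the nitrone oxygen O8 meets C2, the alkyne carbon with the hydrogen. At the saddle point the reacting atoms C1, C5, C2, O8 and N7 form a ring of five atoms.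

The product is neutral, and new in it is a five-membered ring of N7, O8, C2, C5 and C1 that holds the double bond C5-C2. C1 is now a stereocentre, drawn with one configuration, and C5 and C2 now bear C1 and O8 respectively.

Barriers from the separated molecules, in electronic energy, in the gas phase, on geometries optimised at B3LYP-D3(BJ)/def2-SVP. 4.8 kcal/mol at B3LYP-D3(BJ)/def2-SVP, 10.5 kcal/mol at B3LYP-D3(BJ)/def2-TZVP: this step's barrier moves by +5.7 kcal/mol between the two. Of its class 194 steps are computed alike: for them that move has a median of +4.6 kcal/mol, and eight of ten lie between +3.8 kcal/mol and +5.4 kcal/mol: this step lies over the upper end of that span. The barrier at B3LYP-D3(BJ)/def2-SVP with the class's median added came within 0.8 kcal/mol of the barrier at B3LYP-D3(BJ)/def2-TZVP in eight of ten or more of these steps: allow for as much on a next step of the class. This step's own sum, 9.4 kcal/mol, misses its barrier at B3LYP-D3(BJ)/def2-TZVP by 1.1 kcal/mol: more than the allowance; without the median added the miss is 5.7 kcal/mol; this step is one of the 194 steps counted.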